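Student: How close can somebody come to the transition state of this ring opening with nothing but the drawn structures to go on?

Start with what the forecaster could see, and what was hidden. It saw the lactone `C[CH:2]1[C:8](=O)[O:1][CH2:3]1`, the two products `C[CH:2]=[CH2:3]` and `O=[C:8]=[O:1]`, and the list of bonds that change. It also knew the method and the medium. It saw no energy, no distance and no bond order from the calculation.

The drawing itself says this. The ring has four atoms: O1, C8, C2 and C3. C2 carries the methyl group, C8 carries the carbonyl oxygen, and C3 is the methylene next to O1. C2-C8 breaks and C3-O1 breaks. C2-C3 rises to a double bond in the alkene, and C8-O1 rises to a double bond in carbon dioxide. The reacting atoms form a ring of four atoms at the transition state.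

Now the reasoning toward the guesses. The forecaster reasoned that the carbon-oxygen bond should stretch more than the carbon-carbon bond. It thought that the carbonyl group could take up electron density on O1 as that bond opens. It expected the growing alkene character and the methyl group to steady positive character on the carbon pair. The carbon-carbon bond was therefore expected to be the less stretched of the two at the saddle point. For the barrier, the forecaster argued that the small ring should make the fragmentation easier than that of an open ester. On the position, the forecaster judged that one bond would be past its midpoint while the other would still be short of it, so that the transition state should count as central.

Then the calculation. In the starting ring it gives C2-C8 measuring 1.53 Å at the reactant end of the path and C3-O1 measuring 1.46 Å. At the saddle point it gives 1.82 Å for C2-C8 and 2.08 Å for C3-O1 at the transition state. A word on definitions: the charges are IAO charges and the bond orders are of Wiberg's kind, in the IAO basis, at B3LYP-D3(BJ)/def2-SVP. By that count, C2-C8 has covered 46% of the way to its product bond order at the transition state, and C3-O1 has covered 72% of the way to its product bond order. The calculation also gives a synchronicity of 0.77 at the transition state, and along the path the bonds change in one stage.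

For the energies, what follows is electronic energy at ωB97M-V/def2-TZVP on geometries from B3LYP-D3(BJ)/def2-SVP in the gas phase wherever nothing else is named, with each barrier counted from the minimum at the reactant end of the path. The calculation gives a 44.6 kcal/mol barrier in electronic energy above the minimum at the reactant end of the path at ωB97M-V/def2-TZVP//B3LYP-D3(BJ)/def2-SVP in the gas phase. Beyond the saddle point it gives a reaction energy of -12.5 kcal/mol in electronic energy between the minima at the two ends of the path at ωB97M-V/def2-TZVP//B3LYP-D3(BJ)/def2-SVP in the gas phase.

Now the verdicts, item by item. On the carbon-carbon distance, the blind forecast of 1.82 Å for C2-C8 at the transition state came out exactly right, which counts as a hit. On the carbon-oxygen distance, the forecast of 2.05 Å for C3-O1 came out 0.03 Å too short, which counts as a hit. On where the saddle point lies, the blind forecast that the transition state would be central holds: this is a central transition state. On the height of the climb, the blind forecast of 42.0 kcal/mol for the barrier in electronic energy above the minimum at the reactant end of the path at ωB97M-V/def2-TZVP//B3LYP-D3(BJ)/def2-SVP in the gas phase came out 2.6 kcal/mol too low.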